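On seeing `N/C(O)=C(\N)CC(=O)O` and `C=C(N)C(N)(O)C(=O)O`, the forecaster thought of a carboxyl group that wanders from one carbon to another. The labelled reaction is `N/[C:9](O)=[C:4](\N)[CH2:5][C:8](=O)O>>N[C:9](O)([C:8](=O)O)[C:4](N)=[CH2:5]`. As drawn, the carboxyl carbon C8 hangs on the methylene carbon C5 in the reactant and on C9 in the product. C9 bears an amino and a hydroxy group on both sides of the arrow, and C4 bears the other amino group.

Which bonds have to change? C5-C8 breaks and C8-C9 forms. The double bond drawn between C9 and C4 in the reactant stands between C4 and C5 in the product, so C5 ends as a terminal methylene. The reacting atoms C8, C9, C4 and C5 form a ring of four atoms at the transition state.

How would the carboxyl carbon travel? The forecaster pictured C8 bridged between C5 and C9 on its way. It reasoned, mistakenly, that the amino and hydroxy groups on C9 would make that carbon a ready attacker of C8, and that the amino group on C4 would push in the same direction; in fact the groups on C9 push π electrons towards C4, and only the amino group on C4 pushes them towards C9. The forecaster argued that a carboxyl carbon could take up electrons in the bridged arrangement as an alkyl group could not, so that the cost of the shift should stay within bounds. Both partial bonds to C8 were expected to be strongly stretched, and the forming one was expected to be the longer of the two.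

Where on the path would the saddle point lie? The forecaster judged that the product gives up a conjugated alkene with two amino groups for a saturated quaternary carbon and a terminal methylene. It concluded that the two ends of the path should lie close in energy, and that the transition state should therefore be central.

Now the computed geometry, beginning with the new bond. The optimised saddle point has C8-C9 at 1.68 Å at the transition state, and the same bond ends as C8-C9 at 1.54 Å at the product end of the path. On this distance, the blind forecast of 2.12 Å for C8-C9 at the transition state was 0.44 Å too long.

What of the bond that is given up? It starts as C5-C8 at 1.51 Å at the reactant end of the path and reaches C5-C8 at 1.70 Å at the transition state. The forecast of 2.05 Å for C5-C8 was 0.35 Å too long. Set side by side, C8-C9 at the transition state, 1.68 Å, and C5-C8, 1.70 Å, are about the same. The structure is a true saddle point with a single imaginary frequency of 547i cm-1, and of the stretching of the two forming and breaking bonds in the imaginary mode, C5-C8 makes up 61%.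

How far have the bonds come at that point? A word on the measures is needed: the charges are IAO charges and the bond orders are of Wiberg's kind, in the IAO basis, at B3LYP-D3(BJ)/def2-SVP. The two bonds to the carboxyl carbon show a C8-C9 bond order of 0.71 at the transition state and a C5-C8 bond order of 0.72. Counted as progress, C8-C9 has made 79% of its change in bond order, whereas C5-C8 has made 26% of its change in bond order. Along the chain of the other three atoms the calculation finds a C5-C4 bond order of 1.09 and a C9-C4 bond order of 0.97. Along the path the bonds change in one stage, and along the path C8-C9 changes before C5-C8.

Does charge move with the carboxyl group? The migrating carbon goes from C8 with a charge of 0.54 e at the reactant end of the path to C8 with a charge of 0.44 e at the transition state. The carbon that receives it goes from C9 with a charge of 0.31 e at the reactant end of the path to C9 with a charge of 0.24 e at the transition state.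

Where, then, does the saddle point stand on the path? On average the two forming and breaking bonds stand at 52% of their change in bond order. As to its position, the blind forecast that the transition state would be central holds: the saddle point is central.

The energies remain, and their convention comes with them: what follows is electronic energy at M06-2X/def2-TZVP on geometries from B3LYP-D3(BJ)/def2-SVP in the gas phase wherever nothing else is named, with each barrier counted from the minimum at the reactant end of the path. Between reactant and product lies a reaction energy of 5.7 kcal/mol in electronic energy between the minima at the two ends of the path at M06-2X/def2-TZVP//B3LYP-D3(BJ)/def2-SVP in the gas phase. At this level the step is more uphill than the forecast of two ends close in energy suggested.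

How high is the climb to the four-membered arrangement? The shift of the carboxyl group meets a barrier in electronic energy above the minimum at the reactant end of the path at M06-2X/def2-TZVP//B3LYP-D3(BJ)/def2-SVP in the gas phase that comes to 52.6 kcal/mol. For this height, the blind forecast of 38.0 kcal/mol for the barrier in electronic energy above the minimum at the reactant end of the path at M06-2X/def2-TZVP//B3LYP-D3(BJ)/def2-SVP in the gas phase was 14.6 kcal/mol too low.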